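`CCC[C:8](=[CH2:9])[CH2:4][O:1][C:3](OC)=[S:2]>>CCC[C:8]([CH2:9][S:2][C:3](OC)=[O:1])=[CH2:4]`

`CO[C:3]([O:1][CH2:4][C:8](c1ccccc1)=[CH2:9])=[S:2]>>CO[C:3](=[O:1])[S:2][CH2:9][C:8](c1ccccc1)=[CH2:4]`

The two reactions drawn here belong to one class: read from left to right, each is a [3,3] rearrangement of an O-allylic thiono compound to the S-allylic thiolo compound, drawn as one step.

One change between the two structures: the propyl member has a propyl group on C8, the phenyl member a phenyl ring on C8. Everything else in the drawings is shared. In each reactant, C3 carries a methoxy group, a double bond to S2 and a single bond to O1. O1 is bonded to the methylene carbon C4, C4 to C8, and C8 is double-bonded to the terminal methylene carbon C9. Follow the chain S2, C3, O1, C4, C8, C9: six atoms, and its two ends are the ones that connect. S2-C9 forms and O1-C4 breaks, in the same step. Across the arrow, C3-O1 rises to a double bond, S2-C3 drops to a single bond, C4-C8 rises to a double bond and C8-C9 drops to a single bond. The varied group sits on C8, where no bond forms or breaks; C8 is right next to C4 and C9, the two carbons that lose and gain a bond. Each product is the S-allylic thiolo compound, with the methoxy group still on C3, S2 bonded to C9, and C4 the new terminal methylene carbon. The product of the propyl member keeps its propyl group on C8, and that of the phenyl member its phenyl ring.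

At 1.0 kcal/mol or less a gap counts as too close to call; no structure is optimised anew in the solvent model: the geometries are the gas-phase ones; every barrier below is an electronic energy at B3LYP-D3(BJ)/def2-SVP; for either member a barrier is the height above the reactant at its lowest located minimum.

In the gas phase the barrier is 26.8 kcal/mol for the propyl member and 23.7 kcal/mol for the phenyl member; the gap is 3.1 kcal/mol, and the lower barrier is the phenyl member's.

For the propyl member the barrier in a conductor-like polarizable continuum model of acetonitrile is 25.2 kcal/mol, for the phenyl member it is 23.1 kcal/mol; the gap is 2.1 kcal/mol, and the lower barrier is the phenyl member's.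

Between the gas phase and the conductor-like model of acetonitrile the two barriers move by -1.6 kcal/mol (the propyl member) and -0.6 kcal/mol (the phenyl member); taken as the phenyl member's barrier less the propyl member's, the gap is -3.1 kcal/mol in the gas phase and -2.1 kcal/mol in the conductor-like model of acetonitrile, a move of 1.0 kcal/mol.

Taking the counted pairs of the class together, 155 pairs of 135 reactions, 1.6 kcal/mol is the median size of a barrier's move and 0.5 kcal/mol that of a gap's; eight of ten gaps move by 1.3 kcal/mol or less; of the 83 pairs whose gap is called in the gas phase, the order in the conductor-like model of acetonitrile is the same in 57, the reverse in none and too close to call in 26; this pair is among those counted.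

Where a further pair of the class comes in, the gap in the conductor-like model of acetonitrile is usually found within 1.3 kcal/mol of the gap in the gas phase; a barrier by itself moves by 1.6 kcal/mol in the median, at least twice as far as a gap (0.5 kcal/mol); none of these numbers says how accurate the continuum model is.

Worked on this pair: a move of 1.0 kcal/mol, within the allowance of 1.3 kcal/mol; the pair's order holds: the phenyl member has the lower barrier in the gas phase and in the conductor-like model of acetonitrile.

How often such an estimate holds was counted on some computed cases of the class; for further cases it may hold less often.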